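I write down what I have. `NC(C=O)[CH:11]=[O:6].[H][H]>>NC(C=O)[CH2:11][OH:6]` is the first reaction. `C1C[C:4]2(C1)[O:1][CH2:3]2>>C1C[CH:4]([O+:1]=[CH-:3])C1` is the second reaction. Do the two barriers keep their order and their distance from each other on the way from electronic energy to free energy?

I hold the question open and read the drawings.

I start with the first reaction. Two species go in, `NC(C=O)[CH:11]=[O:6]` and `[H][H]`. The organic one is an open chain. Its central carbon bears an amino group and two aldehyde groups. The two aldehyde groups look alike in the drawing, and only one of them carries labels. That one is the carbon C11 with its oxygen O6. The other species is dihydrogen, Ha bonded to Hb.

What changes? I go bond by bond. C11-Hb forms. O6-Ha forms. Ha-Hb breaks. C11-O6 drops to a single bond. I commit to that: two bonds form, one breaks, and one changes its order. Each hydrogen atom finds its own end of the carbonyl group, Hb on carbon and Ha on oxygen. At the saddle point the reacting atoms C11, O6, Ha and Hb form a ring of four atoms. The product is `NC(C=O)[CH2:11][OH:6]`. What is new in it? A hydroxyl group at O6, and a methylene carbon at C11 where the aldehyde carbon was. The amino group is still there. The unlabelled aldehyde group is still there. Two molecules went in and one came out.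

Now the second reaction. One species goes in, `C1C[C:4]2(C1)[O:1][CH2:3]2`. It has two rings. A four-membered carbon ring and a three-membered ring with one oxygen share a single carbon. The shared carbon is C4. The three-membered ring is an epoxide made of C4, O1 and C3. C3 is a methylene carbon, and H3 is one of its two hydrogens. I see no nitrogen and no carbonyl group.

Bond by bond again. C3-H3 breaks. C4-H3 forms. C3-C4 breaks. C3-O1 rises to a double bond. Two bonds break, one forms, one changes its order. H3 moves from one carbon to its neighbour, and the bond between these carbons goes in the same step. The epoxide ring is gone at the end. The four-membered ring stays closed. The product is `C1C[CH:4]([O+:1]=[CH-:3])C1`. O1 now links C4 to a terminal C3. The drawing puts a positive formal charge on O1 and a negative one on C3. C3 keeps one hydrogen. C4 bears the former H3, which it lacked at the start. One molecule went in and one came out. Of the four named atoms, three form a ring at the saddle point, and one changing bond lies outside it.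

Where are the two alike? In both, a new carbon-hydrogen bond appears, and a carbon-oxygen bond changes its order. Where do they part? In the first reaction the carbon-oxygen bond goes from double to single; in the second reaction it goes from single to double. The first reaction has an open chain and leaves its carbon skeleton whole. The second reaction opens a ring and parts two carbons. The first product is drawn free of formal charges, the second with two. I note these differences and go on.

On the count of molecules and on the hydrogen, two molecules go into the first reaction, one into the second reaction; in both a hydrogen is among the atoms whose bonds form or break.

Now I need energies, and a convention for them. The first reaction's barriers are counted from the separated molecules, the second's from the minimum at the reactant end of the path; all stand at ωB97M-V/def2-TZVP on geometries from B3LYP-D3(BJ)/def2-SVP in the gas phase. Temperature 298.15 K; zero-point and thermal terms from a frequency calculation at B3LYP-D3(BJ)/def2-SVP. The barrier of the first reaction, kind by kind, in kcal/mol: 66.8 (electronic energy), 70.1 (with zero-point energy), 68.2 (enthalpy), 77.1 (free energy, harmonic, 1 atm), 75.3 (free energy, low modes after Grimme, 1 M). The second reaction's barrier in kcal/mol: electronic energy 78.3; with zero-point energy 75.1; enthalpy 75.1; free energy (harmonic, 1 atm) 74.9; free energy (low modes after Grimme, 1 M) 74.9. At 298.15 K a move of the standard state from 1 atm to 1 M takes 1.9 kcal/mol (RT ln 24.46) off a free-energy barrier where two molecules become one saddle point, as in the first reaction; where one species goes in, as in the second reaction, it changes nothing. The low modes' treatment after Grimme moves the first reaction's barrier by +0.1 and the second's by 0.0 kcal/mol in the last step, apart from the standard state.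

Back to my question on the dihydrogen addition and the epoxide opening: in electronic energy the second reaction's barrier is the higher by 11.5 kcal/mol; in free energy (low modes after Grimme, 1 M) the two lie within 1.0 kcal/mol of each other: the gap has closed to within that mark. I set the addition of dihydrogen across the aldehyde group beside its own kind: +8.9 kcal/mol is the first reaction's step from enthalpy to free energy; the 605 reactions from two molecules, with a hydrogen among the atoms whose bonds form or break, whose changing bonds close a ring of four, have a median of +12.0, with the first tenth at +10.8 and the last at +13.4 kcal/mol: it lies below the first. Next the hydrogen shift from C3 to C4 beside its own kind: among the 830 reactions from one molecule, where a hydrogen goes from carbon to carbon, the step from enthalpy to free energy has a median of +0.2 and its first and last tenth at -0.9 and +1.4 kcal/mol: the second reaction's, -0.2 kcal/mol, lies between these two tenths. Two molecules that become one structure, one molecule that stays one: going from enthalpy to free energy (harmonic, 1 atm) moves the first reaction's barrier by +8.9 and the second reaction's by -0.2 kcal/mol: the first reaction's step is the higher by 9.1 kcal/mol. Dihydrogen arrives as a free molecule, and C11-Hb and O6-Ha form within one structure. The first reaction's step from enthalpy to free energy (harmonic, 1 atm), +8.9 kcal/mol, by its parts: +8.3 from translation, +0.9 from rotation, -0.3 kcal/mol from vibrations. In the epoxide, C3-H3 breaks and C4-H3 forms inside one molecule that stays one. The second reaction's step from enthalpy to free energy (harmonic, 1 atm), -0.2 kcal/mol, by its parts: 0.0 from translation, 0.0 from rotation, -0.2 kcal/mol from vibrations. With dihydrogen and the dialdehyde on one side and the lone spiro epoxide on the other, of the two steps from enthalpy to free energy, the motion of whole molecules (translation and rotation) gives +9.2 in the first reaction and 0.0 kcal/mol in the second reaction. For dihydrogen meeting an aldehyde group, set beside an epoxide that rearranges by itself, the step from enthalpy to free energy is the higher for the reaction from two molecules, as in 100 of 100 pairs of this kind. Where two molecules must meet, the saddle point has less freedom of motion than the separate molecules; the entropy lost, times the temperature, adds to the free-energy barrier.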